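A: Begin with what is drawn: `Clc1ccc(CCOc2cccc3c2CC[C@@H]3NC[C:7]#[CH:9])cc1.COc1ccc([N:6]=[N+:8]=[N-:1])cc1>>COc1ccc(-[n:6]2[c:7](CN[C@H]3CCc4c(OCCc5ccc(Cl)cc5)cccc43)[cH:9][n:1][n:8]2)cc1`. On the alkyne, C7 is the internal carbon and carries the methylene arm to the ring amine, while C9 is the terminal carbon and bears a hydrogen. On the azide, N6 carries the anisyl ring, N8 is the central nitrogen and N1 is the terminal one.

B: And on the right-hand side?

A: In the product, C9-N1 and C7-N6 are new bonds, and N8 stands between N6 and N1. Read left to right, the step is a cycloaddition of an azide to a terminal alkyne that gives the 1,5-triazole.

B: What would someone reason from those drawings?

A: The forecaster had the structures, the bonds that change, the method and what was asked, and no number. It reasoned that the alkyne carried no electron-withdrawing group and that the methoxy group made the azide slightly richer in electrons. The forecaster concluded that neither partner was strongly activated. It expected the main cost to be bending the azide and the alkyne out of linearity.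

B: Did the size of the substrate enter that reasoning?

A: The forecaster reasoned that the two rings and the amine hydrogen of the substrate should hold the anisyl azide in contact. It expected some of that contact to be lost at the saddle point. It also expected a mild penalty between the aryl ring and the aminomethyl arm in this orientation. Both effects were thought to raise the barrier.

B: And the new bonds?

A: The forecaster reasoned that the pairing of the substituted atoms N6 and C7 would give the longer forming bond. It expected the pairing of the terminal atoms C9 and N1 to give the shorter one.

B: Then the calculation. How high is the climb?

A: The structures and energies are those of a neural network potential named OrbMol v2. The potential stands in for ωB97M-V with def2-TZVPD. A small network taught on like steps at the potential's target DFT level corrected both geometries and energies. The zero is the complex of both partners, with gas-phase electronic energy. The step comes out with an activation barrier of 22.3 kcal/mol. The blind guess of 23.0 kcal/mol for the barrier was 0.7 kcal/mol too high. A single conformer and arrangement of the partners was followed, and a lower one is not ruled out.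

B: And the energy of the whole step?

A: For the product side, the computation gives a reaction energy of -68.9 kcal/mol, between the path's two minima.

B: What of the bonds inside each partner at the transition state?

A: GFN2-xTB provided the Wiberg bond orders and the charges. The alkyne part shows C9-C7 with a bond order of 2.58 at the saddle point; the azide part shows N6-N8 with a bond order of 1.45 and N8-N1 with a bond order of 2.04. Between the partners stand C9-N1 with a bond order of 0.30 and C7-N6 with a bond order of 0.21.

B: Does charge move between them?

A: The substrate has given up electron density at the saddle point, and the anisyl azide has taken up electron density at the saddle point.

B: Now the distances. What do the new bonds measure in the product?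

A: The product has C9-N1 measuring 1.36 Å at the path's product end and C7-N6 at 1.36 Å at the product end.

B: And C9-N1 at the saddle?

A: The optimised structure has a C9-N1 distance of 2.08 Å at the transition state. The forecast of 2.07 Å for C9-N1 was 0.01 Å too short.

B: And C7-N6?

A: That same structure has C7-N6 of length 2.19 Å in the transition structure. The guess of 2.19 Å for C7-N6 proved right to the printed digit.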